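What sits on the reacting atoms of `C[C@@H:5]1[S:8][CH:6]=[C:2]1c1ccncc1>>C/[CH:5]=[C:2](\c1ccncc1)[CH:6]=[S:8]`? On the left stands a ring of four atoms, three carbons and one sulfur. C5 carries a methyl group and a hydrogen and is bonded to S8 and C2. C2 carries the pyridine ring and a double bond to C6. C6 carries one hydrogen and is bonded to S8.

Which bonds change? S8-C5 breaks, and the ring opens. C2-C5 rises to a double bond, S8-C6 rises to a double bond, and C6-C2 drops to a single bond. The methyl group stays on C5, and the pyridine ring stays on C2.

The step drawn here, read from left to right, is a four-electron ring opening of a 2H-thiete.

How high is the saddle point on the way out of the ring? Unless something else is named, an energy here is an electronic energy at ωB97M-V/def2-TZVP on geometries from B3LYP-D3(BJ)/def2-SVP in the gas phase and a barrier is counted from the reactant at its lowest located minimum. The step meets a barrier of 28.2 kcal/mol above the reactant at its lowest located minimum, in electronic energy at ωB97M-V/def2-TZVP//B3LYP-D3(BJ)/def2-SVP in the gas phase.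

From which point is that climb counted? One molecule stands on the left of this step. A second starting point is the minimum at the foot of the path, which gives a barrier of 28.2 kcal/mol above the minimum at the reactant end of the path, in electronic energy at ωB97M-V/def2-TZVP//B3LYP-D3(BJ)/def2-SVP in the gas phase.

How far does the count depend on the method? Level after level on the same structures (the saddle point and the minima on both sides, from B3LYP-D3(BJ)/def2-SVP), the barrier in electronic energy above the reactant at its lowest located minimum in the gas phase reads 22.5 kcal/mol at B3LYP-D3(BJ)/def2-SVP, 22.2 kcal/mol at B3LYP/6-31G(d), 26.4 kcal/mol at PBE0-D3(BJ)/def2-SVP, 27.9 kcal/mol at ωB97X-D/def2-SVP and 28.2 kcal/mol at ωB97M-V/def2-TZVP.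

How do these values compare with the one from the level that supplied the geometries? Take that level as the reference. In one comparison, set against B3LYP-D3(BJ)/def2-SVP, B3LYP/6-31G(d)//B3LYP-D3(BJ)/def2-SVP moves the barrier, counted from the reactant at its lowest located minimum, by 0.3 kcal/mol: the two values count as about the same; both barriers are in electronic energy in the gas phase. In a second, set against B3LYP-D3(BJ)/def2-SVP, PBE0-D3(BJ)/def2-SVP//B3LYP-D3(BJ)/def2-SVP raises the barrier, counted from the reactant at its lowest located minimum, by 3.9 kcal/mol; both barriers are in electronic energy in the gas phase. In a third, set against B3LYP-D3(BJ)/def2-SVP, ωB97X-D/def2-SVP//B3LYP-D3(BJ)/def2-SVP raises the barrier, counted from the reactant at its lowest located minimum, by 5.4 kcal/mol; both barriers are in electronic energy in the gas phase.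

What does a surrounding continuum do to the count? Two solvents enter, each through two models. For the first solvent, going from the gas phase to a conductor-like polarizable continuum model of acetonitrile at B3LYP-D3(BJ)/def2-SVP, in electronic energy, lowers the barrier, counted from the reactant at its lowest located minimum, by 1.1 kcal/mol. In its other model, going from the gas phase to the SMD (solvation model based on density) continuum model of acetonitrile at B3LYP-D3(BJ)/def2-SVP, in electronic energy, lowers the barrier, counted from the reactant at its lowest located minimum, by 1.4 kcal/mol. For the second solvent, going from the gas phase to a conductor-like polarizable continuum model of toluene at B3LYP-D3(BJ)/def2-SVP, in electronic energy, moves the barrier, counted from the reactant at its lowest located minimum, by 0.6 kcal/mol: the two values count as about the same. In its other model, going from the gas phase to the SMD (solvation model based on density) continuum model of toluene at B3LYP-D3(BJ)/def2-SVP, in electronic energy, moves the barrier, counted from the reactant at its lowest located minimum, by 0.9 kcal/mol: the two values count as about the same.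

Where does the step lead? The open chain `C/[CH:5]=[C:2](/[CH:6]=[S:8])c1ccncc1` stands on the right, with C5 double-bonded to C2 and C6 double-bonded to S8. The step has a reaction energy of 2.1 kcal/mol between the minima at the two ends of the path, in electronic energy at ωB97M-V/def2-TZVP//B3LYP-D3(BJ)/def2-SVP in the gas phase. The path has a reaction energy of -1.9 kcal/mol between the minima at the two ends of the path, in electronic energy at B3LYP-D3(BJ)/def2-SVP in the gas phase.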